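`CC(C)(C)/[CH:8]=[CH:2]/[CH:4]=[CH2:9].FC(F)[CH:7]=[O:3]`

Six atoms make up the ring in which the bonds change here: C8, C2, C4 and C9 of the diene `CC(C)(C)/[CH:8]=[CH:2]/[CH:4]=[CH2:9]`, and C7 and O3 of the aldehyde `FC(F)[CH:7]=[O:3]`. The tert-butyl group stands on C8, one end of the diene, and C9 at the other end is a bare methylene carbon. The difluoromethyl group stands on C7, the carbonyl carbon. Both ends of the diene can bond to either atom of the carbonyl group, and this is the fork.

On the meta paths, drawn here for the exo case as `CC(C)(C)/[CH:8]=[CH:2]/[CH:4]=[CH2:9].FC(F)[CH:7]=[O:3]>>CC(C)(C)[C@H:8]1[CH:2]=[CH:4][CH2:9][C@H:7](C(F)F)[O:3]1`, C9-C7 and C8-O3 form. On the ortho paths, drawn here for the exo case as `CC(C)(C)/[CH:8]=[CH:2]/[CH:4]=[CH2:9].FC(F)[CH:7]=[O:3]>>CC(C)(C)[C@H:8]1[CH:2]=[CH:4][CH2:9][O:3][C@@H:7]1C(F)F`, C8-C7 and C9-O3 form. Each orientation goes by two names, exo and endo, and the four products are `CC(C)(C)[C@H:8]1[CH:2]=[CH:4][CH2:9][C@H:7](C(F)F)[O:3]1` for exo meta, `CC(C)(C)[C@H:8]1[CH:2]=[CH:4][CH2:9][O:3][C@@H:7]1C(F)F` for exo ortho, `CC(C)(C)[C@H:8]1[CH:2]=[CH:4][CH2:9][C@@H:7](C(F)F)[O:3]1` for endo meta and `CC(C)(C)[C@H:8]1[CH:2]=[CH:4][CH2:9][O:3][C@H:7]1C(F)F` for endo ortho. Each product is a six-membered ring holding one oxygen. In the ortho products the two carbons that carry the groups, C8 and C7, are bonded to each other, and in the meta products O3 stands between them. The exo and endo products of one orientation differ in the configuration at C7. The rest of the change is common to all four: C4-C2 rises to a double bond, while C2-C8 drops to a single bond, C9-C4 drops to a single bond and C7-O3 drops to a single bond.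

For what comes next, bond orders are Wiberg bond orders in the IAO basis, at B3LYP-D3(BJ)/def2-SVP. Three questions are open. How far have the new bonds come at each transition state? How high does each path reach from the two starting molecules? And what do the products have to do with those heights?

Start with the exo paths, and among them the meta orientation, which shows C9-C7 at 2.06 Å and C8-O3 at 2.15 Å at the transition state of the exo meta path. On average the two forming bonds stand at 37% of their change in bond order. The ortho orientation of the exo pair has C8-C7 at 2.20 Å and C9-O3 at 1.97 Å at the transition state of the exo ortho path. On average the two forming bonds stand at 41% of their change in bond order. Turning to the endo paths, the meta orientation shows C9-C7 at 2.02 Å and C8-O3 at 2.17 Å at the transition state of the endo meta path. On average the two forming bonds stand at 37% of their change in bond order. The ortho orientation of this pair has C8-C7 at 2.10 Å and C9-O3 at 2.00 Å at the transition state of the endo ortho path. On average the two forming bonds stand at 42% of their change in bond order.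

Now the energies. The setting, unless another is named: electronic energy, ωB97M-V/def2-TZVP//B3LYP-D3(BJ)/def2-SVP, the gas phase, with a barrier measured from the separated molecules. The calculation places the four paths in rising order of the barrier in electronic energy above the separated molecules at ωB97M-V/def2-TZVP//B3LYP-D3(BJ)/def2-SVP in the gas phase: the endo meta path, 15.7 kcal/mol, and the exo meta path, 16.2 kcal/mol, about the same; the endo ortho path, 22.6 kcal/mol; the exo ortho path, 27.1 kcal/mol. Within the meta pair, the barrier in electronic energy above the separated molecules at ωB97M-V/def2-TZVP//B3LYP-D3(BJ)/def2-SVP in the gas phase of the exo meta path and that of the endo meta path lie 0.5 kcal/mol apart, which counts as about the same. The endo meta path and the exo meta path lie too close to name a winner. Within the endo pair, the barrier in electronic energy above the separated molecules at ωB97M-V/def2-TZVP//B3LYP-D3(BJ)/def2-SVP in the gas phase of the endo meta path lies 6.9 kcal/mol below that of the endo ortho path. Across the series the computed barriers span a range of 11.4 kcal/mol between the lowest and the highest value of the barrier in electronic energy above the separated molecules at ωB97M-V/def2-TZVP//B3LYP-D3(BJ)/def2-SVP in the gas phase in the series.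

What sets the transition states apart? One question is how evenly the two new bonds grow on each path. In rising order of the synchronicity at the transition state: the endo meta path, 0.76, and the exo meta path, 0.77, about the same; the endo ortho path, 0.90; the exo ortho path, 0.98. For one of the meta paths the calculation also compares the two bonds directly: at the transition state of the endo meta path, C8-O3 is less advanced than C9-C7. A further question is where each saddle point stands along its path. The transition state of the exo meta path is early, and the transition state of the endo meta path is early. The transition state of the exo ortho path is central, and the transition state of the endo ortho path is central.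

A second set of barriers belongs to the optimisation itself. It gives a barrier on the exo meta path of 8.7 kcal/mol in electronic energy above the separated molecules at B3LYP-D3(BJ)/def2-SVP in the gas phase. Beside this stands a barrier on the exo ortho path of 18.0 kcal/mol in electronic energy above the separated molecules at B3LYP-D3(BJ)/def2-SVP in the gas phase. Then comes a barrier on the endo meta path of 9.3 kcal/mol in electronic energy above the separated molecules at B3LYP-D3(BJ)/def2-SVP in the gas phase. Beside these stands a barrier on the endo ortho path of 14.5 kcal/mol in electronic energy above the separated molecules at B3LYP-D3(BJ)/def2-SVP in the gas phase.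

Now the products. The calculation places the four reactions in rising order of the reaction energy in electronic energy between the separate, relaxed molecules of the two sides at ωB97M-V/def2-TZVP//B3LYP-D3(BJ)/def2-SVP in the gas phase: the endo meta path, -35.7 kcal/mol; the exo meta path, -33.6 kcal/mol; the exo ortho path, -30.4 kcal/mol; the endo ortho path, -28.0 kcal/mol. Does the reaction energy go along with the barrier here? Among the four paths, in four of the five pairs that differ in both, the lower barrier in electronic energy above the separated molecules at ωB97M-V/def2-TZVP//B3LYP-D3(BJ)/def2-SVP in the gas phase goes with the lower reaction energy between the separate, relaxed molecules of the two sides, in the other one with the higher.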